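`O=c1[c:7](cn(c(=O)n1[C@H](C(N[C@H]1CC(O[C@@H]1O)=O)=O)C)C)[NH:3][C:2](=[O:1])[c:5]1[cH:4]cc2ccccc2c1`

A: On both sides of this step the same atoms stay bonded: O1 and the naphthalene ring on C2, H3 and the ring carbon C7 on N3. `O=c1[c:7](cn(c(=O)n1[C@H](C(N[C@H]1CC(O[C@@H]1O)=O)=O)C)C)[NH:3][C:2](=[O:1])[c:5]1[cH:4]cc2ccccc2c1`

B: The moving part is C2-N3, between the carbonyl carbon and the nitrogen. The pyrimidine-dione ring holds C7, and the naphthalene ring holds C5, the neighbour of C2. What happens here is a rotation about the bond from carbon to nitrogen of an N-aryl amide.

A: Where do the numbers come from?

B: Behind geometries and energies stands the neural network potential OrbMol v2.

A: Tell me about the forecast.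

B: A forecaster saw the drawing, the kind of step and a note on the starting form, and no number. It judged the start especially comfortable, with the whole unit lying nearly flat, H3 touching the neighbouring ring carbonyl of the electron-poor pyrimidine-dione, and the ring's vinylic hydrogen touching O1 weakly. It reasoned that the end lost both contacts and forced the two ring systems to sit side by side and twist, while face-to-edge contact between the rings and the flexible side chain won back part of the cost. It took an ordinary secondary anilide as its baseline and added a charge for the lost contacts, which gave an uphill step. For the barrier it began from the price of breaking the nitrogen's donation into the carbonyl in alkyl amides, then judged that the nitrogen's sharing with the ring and the link between C2 and the naphthalene ring both cut that price, while losing the contact at the saddle added a little back. It pictured C2-N3 stretching at the saddle as its partial double character went and the nitrogen pyramidalised.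

A: Now the calculation. Barriers count from the starting minimum, as gas-phase electronic energy, save where noted. The step needs a barrier of 17.0 kcal/mol in electronic energy and a free energy barrier of 16.7 kcal/mol at 298 K and one atmosphere (Grimme's treatment of low modes). The path began from one initial conformer.

B: Where does the step end?

A: Counted from the start, the final form is 7.2 kcal/mol higher in electronic energy. In free energy at 298 K the end lies at 6.4 kcal/mol against the start. The same profile holds 9.8 kcal/mol in electronic energy for the reverse step.

B: Which group ends up beside O1?

A: In the form it leaves C7 stands on the side of O1, and in the form it reaches H3 does. In the form it leaves the torsion angle O1-C2-N3-H3 is about 175°, at the saddle point 62°, in the form it reaches about 15°. The torsion angle O1-C2-N3-C7 passes from about 0° through -59° at the transition state to about -170°. At the transition state both groups on N3 lean toward O1, one on each face of the carbonyl plane.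

B: And the axis itself?

A: C2-N3 goes from 1.36 Å in the form it leaves to 1.45 Å at the saddle and to 1.38 Å in the form it reaches. In the form it leaves the sum of the three bond angles at N3 is 360°, at the transition state about 335°, in the form it reaches 360°. In the form it leaves C2-O1 is 1.22 Å, at the saddle point 1.20 Å, in the form it reaches 1.21 Å.

B: Does anything else move?

A: A turn about C7-N3 comes with the motion. C2-C5 turns as well on the way. The tilt about C2-C5, counted from flat, moves from about 25° through about 0° at the saddle to about 45°.

B: What stands behind those energies?

A: OrbMol v2 stands in for ωB97M-V in def2-TZVPD.

B: How did the forecast do?

A: On the barrier in electronic energy the forecaster offered 16.0 kcal/mol, which is 1.0 kcal/mol too low. On the end minus the start in electronic energy the forecaster offered 5.0 kcal/mol, which is 2.2 kcal/mol too low. The guess of 1.44 Å for the axis at the transition state came out 0.01 Å too short.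

B: Is there another route for the turn?

A: Only one of the two ways over the top was calculated.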